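`[C@H](O)(CNC(N=C(N)N)=O)C[OH:9].c1(cc[n+:7](cc1)[C:5](=O)C(C)C)N1CCCC1.O=C([O-:2])C(C)C`

What barrier and what transition-state lengths of O9-C5 and H9-O2 belong to the step `[C@H](O)(CNC(N=C(N)N)=O)C[OH:9].c1(cc[n+:7](cc1)[C:5](=O)C(C)C)N1CCCC1.O=C([O-:2])C(C)C>>N(C(=O)N=C(N)N)C[C@H](O)C[O:9][C:5](=O)C(C)C.[OH:2]C(=O)C(C)C.C1CCN(C1)c1cc[n:7]cc1`?

The forecaster thought that the reactants would lie as a tight ion pair, with the alcohol bound to the carboxylate. Electrostatics should stabilise that arrangement strongly, and that should raise the barrier somewhat above what the electrophilicity of C5 alone would suggest. The forecaster reasoned that neutralised charges and a good leaving group should work against this. It expected the pyrrolidine ring to make the pyridinium less electrophilic and to strengthen C5-N7. The forecaster weighed these effects against one another to guess the barrier.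

For the lengths, the forecaster reasoned that an alkoxide in the gas phase would be much less stable than a carboxylate. The proton should therefore begin to move substantially only with O9 binding to C5. It argued that O9 could not become a strong nucleophile without losing much of its proton. The forecaster pictured H9 at the saddle point as largely handed over to O2. It expected the forming O9-C5 bond at a pyramidalised C5 to stay longer than a normal single bond.

What happens here is an acyl transfer from an acyl pyridinium ion to an alcohol, with a carboxylate taking the proton. In the isobutyryl pyrrolidinopyridinium, C5 is the carbonyl carbon of the isobutyryl group and is bonded to the ring nitrogen N7, which bears the formal positive charge. The pyrrolidine ring stands at the ring position para to N7. The isobutyrate bears the formal negative charge on O2. In the substrate, O9 is the oxygen of the terminal hydroxyl group and carries H9, and the secondary hydroxyl group remains a hydroxyl group in the product. O9-C5 and H9-O2 form, and C5-N7 and O9-H9 break. The products are an ester at O9, the acid with the former H9 on O2, and the neutral pyridine.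

Values are gas-phase electronic energy, measured from the reactant-side minimum; at the reactant end the molecules lie together as one complex. The neural network potential OrbMol v2 supplied the coordinates and energies. The potential approximates ωB97M-V with def2-TZVPD. A small network taught on like steps at the potential's target DFT level adjusted the electronic energies and left the geometries unchanged.

For this step the calculation gives a 10.4 kcal/mol barrier. The blind guess of 12.0 kcal/mol for the barrier lies 1.6 kcal/mol over the calculated value. The step comes with an energy change of -10.4 kcal/mol from the first minimum to the last, with the products still together as one complex. The barrier counts from one conformer and arrangement of the partners, and a lower one may exist.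

Now the geometry, beginning with the breaking bonds. The reactants have a C5-N7 distance of 1.46 Å at the path's start and an O9-H9 distance of 0.99 Å at the path's start. The saddle point has a C5-N7 length of 1.55 Å in the transition structure and an O9-H9 distance of 1.23 Å at the saddle point. GFN2-xTB gave the Wiberg bond orders. The breaking bonds show a C5-N7 bond order of 0.78 at the saddle and an O9-H9 bond order of 0.36. The forming bonds show an O9-C5 bond order of 0.41 and an H9-O2 bond order of 0.46.

The new ester bond comes to an O9-C5 distance of 1.37 Å at the path's end, and the optimised saddle point shows O9-C5 of length 1.83 Å at the transition state. The guess of 1.68 Å for O9-C5 is 0.15 Å shorter than the calculated value. The new bond of the acid comes to an H9-O2 distance of 0.98 Å in the path's last minimum, and the computed saddle point has an H9-O2 distance of 1.18 Å at the transition state. The guess of 1.12 Å for H9-O2 is 0.06 Å shorter than the calculated value. Zero-point energy is missing from the electronic energies, while a hydrogen moves in this step. The drawing leaves out a hydrogen bond from a hydroxyl hydrogen that stays on its atom to O2, present at all three points. At the end of this path the pyridine has left the carbon; a shallow tetrahedral adduct on the way is not ruled out at the reference level.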